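Look at `CN1[CH2:7][CH:3]=[C:6](c2cccc([N+](=O)[O-])c2)[CH2:4]1>>Cn1[cH:7][cH:3][c:6](-c2cccc([N+](=O)[O-])c2)[cH:4]1.[H][H]` and list the bonds that have to be made and broken: H7-H4 forms, H7-C7 breaks and C4-H4 breaks. Where do these two hydrogens come from? C7 bears H7 and C4 bears H4, and both carbons are methylene carbons of one ring. What ring is that? In `CN1[CH2:7][CH:3]=[C:6](c2cccc([N+](=O)[O-])c2)[CH2:4]1` you count five ring atoms: the nitrogen with its methyl group, then C7, C3, C6 and C4, and from C4 back to the nitrogen. C3-C6 is the one double bond of that ring. C3 bears one hydrogen, and C6 bears the aryl group, a benzene ring with a nitro group in the meta position.

Are C7 and C4 neighbours? No: the nitrogen stands between them on one path round the ring, C3 and C6 on the other. So you are taking one hydrogen from each of the two carbons joined to the nitrogen, and those two hydrogens leave as one molecule, `[H][H]`. What becomes of the ring carbons? Each of C7 and C4 keeps one hydrogen and has a bond to spare, and the neighbouring ring bonds have to shift. C7-C3 rises to a double bond. C6-C4 rises to a double bond. C3-C6 drops to a single bond. Count the double bonds of the ring: one in the reactant, two in `Cn1[cH:7][cH:3][c:6](-c2cccc([N+](=O)[O-])c2)[cH:4]1`, with C3-C6 now the single bond between them. The ring stays five-membered, the nitrogen keeps its methyl group and C6 keeps the aryl group. None of the bonds of the nitro group changes in this step. All of these changes belong to the same step.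

How high is the barrier to that one step? Each number in a solvent rests on single points at the gas-phase geometries, in electronic energy at B3LYP-D3(BJ)/def2-SVP, and is set against the gas phase; the barrier is counted from the minimum at the reactant end of the path; up to 0.5 kcal/mol counts as about the same. The calculation finds a barrier of 45.6 kcal/mol in the gas phase. The conductor-like model lowers the barrier by 1.1 kcal/mol in acetonitrile and lowers it by 0.6 kcal/mol in toluene. SMD lowers the barrier by 0.9 kcal/mol in acetonitrile and lowers it by 0.2 kcal/mol in toluene: the second counts as about the same as in the gas phase. Which of the two continuum models is used, the conductor-like one or SMD, moves the barrier by no more than 0.5 kcal/mol for either solvent. Charges are IAO charges. The named atoms are the ring carbons C7, C3, C6 and C4 and the two hydrogens H7 and H4; at them H7-C7 breaks, C4-H4 breaks, H7-H4 forms, C7-C3 rises to a double bond, C6-C4 rises to a double bond and C3-C6 drops to a single bond. Signs aside, the named atoms bear 0.23 e less charge at the transition state than at the reactant end of the path. Of every 100 steps computed alike whose named atoms bear over 0.10 e less charge, signs aside, at the transition state, acetonitrile in the conductor-like model lowers the barrier in 31, leaves it about the same in 36 and raises it in 33: this step is one of the 31 with the lower barrier; in SMD acetonitrile lowers this step's barrier.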